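`[BH3-:4][NH3+:5].N#CC[N:7]=[CH2:2]>>[BH2:4][NH2:5].N#CC[NH:7][CH3:2]`

`[BH3-:4][NH3+:5].Fc1ccccc1[N:7]=[CH2:2]>>[BH2:4][NH2:5].Fc1ccccc1[NH:7][CH3:2]`

Taken from left to right as drawn, the one reaction is a transfer of two hydrogens from an amine borane to an imine and so is the other.

Both reactions have the same amine borane on the left-hand side: B4 bears H4 and is formally negative, and N5 bears H5 and is formally positive. Beside it stands an imine in which C2, a methylene end, is doubly bonded to N7. The right-hand side of each reaction holds two molecules: an aminoborane, in which B4 and N5 carry no formal charge, and a secondary amine, in which C2 is a methyl carbon and N7 bears a hydrogen. Between the two sides, H5-N7 forms and H4-C2 forms, while H5-N5 breaks and B4-H4 breaks. C2-N7 drops to a single bond. The one group that is changed is the substituent on N7: a cyanomethyl group, attached through its methylene carbon, in the cyanomethyl member, and a 2-fluorophenyl group, attached through a ring carbon, in the 2-fluorophenyl member. On both sides of each reaction this group sits on N7, itself an atom whose bonds change. The cyano group stands on that methylene carbon, and the fluorine stands on the ring carbon next to the one that bears N7.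

Neither the kind of energy nor the level changes: each number is an electronic reaction energy at B3LYP-D3(BJ)/def2-SVP; reaction energies are ranked with their signs, the more negative being the lower, and not ranked at 1.0 kcal/mol or less apart; the structures of reactants and products were optimised once, in the gas phase, and both media use them; either member's reaction energy is a difference between the separate, relaxed molecules of the two sides: right-hand side less left-hand side. Taken in the gas phase, the reaction energy is -35.3 kcal/mol in the cyanomethyl member's case and -37.5 kcal/mol in the 2-fluorophenyl member's, so that the 2-fluorophenyl member lies 2.2 kcal/mol lower. In a conductor-like polarizable continuum model of toluene the reaction energy of the cyanomethyl member is -29.0 kcal/mol and that of the 2-fluorophenyl member -31.6 kcal/mol; the two differ by 2.6 kcal/mol, with the 2-fluorophenyl member the lower. The difference, the 2-fluorophenyl member's reaction energy less the cyanomethyl member's, is what a formal exchange would cost or give: the 2-fluorophenyl member's reaction forwards together with the cyanomethyl member's backwards. The step from the gas phase to the conductor-like model of toluene changes the reaction energy of the cyanomethyl member by +6.3 kcal/mol and that of the 2-fluorophenyl member by +5.9 kcal/mol; the difference reads -2.2 kcal/mol in the gas phase and -2.6 kcal/mol in the conductor-like model of toluene and so changes by 0.4 kcal/mol. Within the class (151 counted pairs from 125 reactions), 0.3 kcal/mol is the median size of a difference's change, 6.0 kcal/mol that of a reaction energy's shift; in eight pairs out of ten the change is 0.6 kcal/mol or less; of 95 pairs with a lower member in the gas phase, that member is still the lower in the conductor-like model of toluene in 93, the other one in none, and the call is too close in 2; this pair was itself counted. If the pair is a new one of this class, the difference in the gas phase serves as the estimate in the conductor-like model of toluene, to within 0.6 kcal/mol eight times out of ten; the lower member stays the lower in 93 of 95 pairs that can be ranked; the 0.3 kcal/mol of a difference compares with 6.0 kcal/mol for a reaction energy on its own: at least double; agreement between the two settings is counted; the accuracy of the continuum model is a separate matter. This pair's own difference changes by 0.4 kcal/mol between the two settings, within the rule's 0.6 kcal/mol; and the 2-fluorophenyl member keeps the lower reaction energy from the gas phase to the conductor-like model of toluene.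

How often such an estimate holds was counted on some computed cases of the class; for further cases it may hold less often.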